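On seeing the ring `O[C@@H]1CN=COC1` and the open chain `O=CCC/N=C\O`, the forecaster thought of a hydride shift joined to a hydroxyl migration and a ring opening in a single event. The labelled reaction is `C1N=[CH:4][O:7][CH2:3][C@@H:2]1[OH:8]>>C(/N=[CH:4]\[OH:8])[CH2:2][CH:3]=[O:7]`. As drawn, the reactant is a six-membered ring that carries a hydroxyl group on C2. The hydroxyl oxygen O8 must leave C2 and bond to C4. The ring oxygen O7 must let go of C4 and end as the oxygen of an aldehyde at C3. H3 must pass from C3 to the neighbouring carbon C2.

The forecaster reasoned that each of these events alone would already be costly in the gas phase. It reasoned that the hydride would move between two saturated carbons with no cation to drive it, and that the hydroxyl oxygen would have to bridge two carbons that are not adjacent. The forecaster argued that no charge separation would help the saddle point. The forecaster judged that reactant and product should be close in energy, so that the thermodynamics would offer almost no help. A very high barrier was expected on this reasoning. For the geometry, the forecaster pictured the hydride roughly midway between its two carbons, so that the bond from C3 to H3 should be clearly stretched. The new bond from O8 to C4 was expected to be still long, since the forecaster thought that the oxygen would have to swing across the ring before engaging C4. With the hydride shift at its midpoint and the oxygen migration only in part made, the forecaster concluded that the saddle point should lie in the middle of the path.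

The reacting atoms form a ring of six atoms at the saddle point. In the optimised structure the migrating oxygen has O8-C4 at 1.45 Å at the transition state, against O8-C4 at 1.37 Å at the product end of the path. The blind forecast of 2.00 Å for O8-C4 at the transition state came out 0.55 Å too long. The bond that O8 gives up stands as O8-C2 at 1.76 Å, and the ring bond as O7-C4 at 2.69 Å. The hydrogen is next: the calculation finds C3-H3 at 1.10 Å at the reactant end of the path and C3-H3 at 1.16 Å at the transition state. On this bond, the forecast of 1.32 Å for C3-H3 came out 0.16 Å too long. Its new partner shows C2-H3 at 2.00 Å.

How far has each bond come? For what follows, by bond order is meant the Wiberg bond order in the IAO basis, by charge the IAO charge, at B3LYP-D3(BJ)/def2-SVP. Around C4, O7-C4 has made 94% of its change in bond order at the transition state, and O8-C4 has made 82% of its change in bond order. At C2, O8-C2 has made 46% of its change in bond order. For the hydrogen, C3-H3 has made 15% of its change in bond order, and C2-H3 has made 7% of its change in bond order. Over all five bonds, on average the several forming and breaking bonds stand at 49% of their change in bond order. As to the place of the saddle point, the blind forecast that the transition state would be central holds: this is a central transition state.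

There remains the height of the saddle point. For the energies, the level is ωB97M-V/def2-TZVP//B3LYP-D3(BJ)/def2-SVP in the gas phase and the energies are given in electronic energy, unless something else is named; a barrier is counted from the minimum at the reactant end of the path. The two ends of the path are separated by a reaction energy of 6.2 kcal/mol in electronic energy between the minima at the two ends of the path at ωB97M-V/def2-TZVP//B3LYP-D3(BJ)/def2-SVP in the gas phase. At this level, these two minima lie further apart in energy than the forecaster expected. The climb comes out as a barrier of 94.7 kcal/mol in electronic energy above the minimum at the reactant end of the path at ωB97M-V/def2-TZVP//B3LYP-D3(BJ)/def2-SVP in the gas phase. The blind forecast of 62.0 kcal/mol for the barrier in electronic energy above the minimum at the reactant end of the path at ωB97M-V/def2-TZVP//B3LYP-D3(BJ)/def2-SVP in the gas phase came out 32.7 kcal/mol too low.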